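In front of the forecaster lay the drawn reaction, `C/[C:7](N)=[N:1]\[CH2:2][OH:5]>>C[C:7](N)([N:1]=[CH2:2])[OH:5]`, along with the list of bonds that change. Numbers from the calculation stayed out of its sight. A chemist can read a fair amount off that drawing alone. On the left, C7 carries a methyl group and an amino group and is double-bonded to N1. N1 is bonded to the methylene carbon C2, and C2 carries the hydroxyl oxygen O5. On the right, O5 sits on C7 beside the methyl and amino groups, and N1 is double-bonded to C2. Four bonds are involved: C7-O5 forms, C2-O5 breaks, C7-N1 drops to a single bond and C2-N1 rises to a double bond. The hydroxyl group hops from one carbon to the other across the nitrogen, and the double bond moves the opposite way.

The forecaster pictured the oxygen bridging the two carbons in a ring of C7, N1, C2 and O5. It reasoned that this shift would be awkward for both the geometry and the electrons, whatever the substituents. The forecaster expected N1 to offer some help. Its lone pair might support C2 during a polar stretching of C2-O5. The forecaster reasoned that this help would stay limited with no medium around the molecule to carry separated charge. It argued that giving up the conjugation between the two nitrogens through C7 would make the step uphill. The forecaster concluded that the transition state would be late and would look like the product. It expected C7-O5 to be already fairly short, and it expected C2-O5 to be well stretched.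

Now the calculation, and first its terms: what follows is electronic energy at ωB97M-V/def2-TZVP on geometries from B3LYP-D3(BJ)/def2-SVP in the gas phase wherever nothing else is named, with each barrier counted from the minimum at the reactant end of the path. The path runs in one stage. The structure at the top of the path has a single imaginary frequency of 595i cm-1. How high is the climb? The calculation gives a 59.8 kcal/mol barrier in electronic energy above the minimum at the reactant end of the path at ωB97M-V/def2-TZVP//B3LYP-D3(BJ)/def2-SVP in the gas phase. The blind forecast of 48.0 kcal/mol for the barrier in electronic energy above the minimum at the reactant end of the path at ωB97M-V/def2-TZVP//B3LYP-D3(BJ)/def2-SVP in the gas phase came out 11.8 kcal/mol too low. For the step from end to end, the computed figure is a 7.8 kcal/mol reaction energy in electronic energy between the minima at the two ends of the path at ωB97M-V/def2-TZVP//B3LYP-D3(BJ)/def2-SVP in the gas phase.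

Next come the two contacts of the travelling oxygen. On the breaking side, the optimised structures have a C2-O5 distance of 1.42 Å at the reactant end of the path and a C2-O5 distance of 2.05 Å at the transition state. The forecast of 2.05 Å for C2-O5 came out exactly right, which counts as a hit. For the new bond on C7, the same structures have a C7-O5 distance of 1.43 Å at the product end of the path and a C7-O5 distance of 2.07 Å at the transition state. The forecast of 1.85 Å for C7-O5 came out 0.22 Å too short. Set side by side, C7-O5 at the transition state, 2.07 Å, and C2-O5, 2.05 Å, are about the same.

Distances give only part of the story, and the electrons come next. For these, by bond order is meant the Wiberg bond order in the IAO basis, by charge the IAO charge, at B3LYP-D3(BJ)/def2-SVP. Around the oxygen, the calculation has a C7-O5 bond order of 0.35 at the transition state and a C2-O5 bond order of 0.40. Across the nitrogen it has a C7-N1 bond order of 1.19 and a C2-N1 bond order of 1.55. The oxygen itself carries a charge of -0.55 e on O5 at the reactant end of the path and a charge of -0.70 e on O5 at the transition state. Its new partner has a charge of 0.29 e on C7 at the reactant end of the path and a charge of 0.39 e on C7 at the transition state. Its old partner has a charge of 0.07 e on C2 at the reactant end of the path and a charge of 0.02 e on C2 at the transition state.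

The motion over the top can be split between the two bonds to oxygen. Here, of the stretching of the two forming and breaking bonds in the imaginary mode, C7-O5 makes up 37%. For the other bond, of the stretching of the two forming and breaking bonds in the imaginary mode, C2-O5 makes up 63%. Bond orders give a second measure of how far the atoms have come. C7-O5 has made 37% of its change in bond order at the transition state. C2-O5 has made 59% of its change in bond order. The two forming and breaking bonds have made 48% of their change in bond order on average. The blind forecast that the transition state would be late does not hold: the transition state is central.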